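Notes for later, the step as drawn: `COC(=O)[C:6](C)=[N+:8]=[N-:9].c1cc([C:5]#[CH:7])ccn1>>COC(=O)[C@@:6]1(C)[N:8]=[N:9][C:5](c2ccncc2)=[CH:7]1`.

On seeing these structures the forecaster thought that the diazo carbon C6 would be the nucleophilic end of the dipole. The step drawn here, read from left to right, is a 1,3-dipolar cycloaddition of a diazo compound to an alkyne. Partner A is `COC(=O)[C:6](C)=[N+:8]=[N-:9]`, which bears C6, N8 and N9, and partner B is `[CH:7]#[C:5]c1ccncc1`, which bears C5 and C7.

What the drawing alone gives me: C6 carries the ester group and a methyl group, C7 is the terminal alkyne carbon with its hydrogen, and C5 carries the pyridyl ring. Two bonds form, C6-C7 and N9-C5. A ring of five atoms closes, running C6, N8, N9, C5, C7, and C6 ends up quaternary. In the drawn product C6-N8 drops to a single bond, while N8-N9 and C7-C5 are both drawn as double bonds.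

Back to the forecaster's line of thought. The forecaster reasoned that C7 would be the more electrophilic alkyne carbon because the pyridyl ring on C5 would pull electron density toward itself. The forecaster thought that the same ring would shield C5 as well. The forecaster concluded that C6-C7 should be the more developed contact. It expected N9-C5 to stay longer, with a weakly nucleophilic N9 meeting the carbon that carries the ring. The forecaster guessed a length for each forming bond from this picture.

For the barrier the forecaster argued that bending a stabilized diazo ester should be costly, since the dipole would lose conjugation. The alkyne should add its own cost because its linear carbons would have to bend. The methyl group on C6 was thought to get in the way a bit. The forecaster reasoned that bringing two molecules into one ordered ring-shaped arrangement would add an entropy penalty on top of the electronic barrier. It guessed a free-energy barrier from these costs.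

For the look of the transition state, the forecaster pictured a central one. It reasoned that the alkyne would be only partly bent and the ring unfinished, while the C6-C7 contact should be fairly developed.

Now the calculation. How many stages are there? The path runs in one stage.

Geometry comes next, one contact at a time. The optimised structure has C6-C7 at 2.12 Å at the transition state. The forecast of 2.25 Å for C6-C7 came out 0.13 Å too long, which counts as a hit. The other forming contact comes in with N9-C5 at 2.40 Å. The forecast of 2.45 Å for N9-C5 came out 0.05 Å too long, which counts as a hit. For scale, the product has C6-C7 at 1.50 Å at the product end of the path and N9-C5 at 1.44 Å.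

Energies now: unless something else is named, barriers are counted from the separated molecules and given in free energy (harmonic, 1 M), in the gas phase, at ωB97M-V/def2-TZVP//B3LYP-D3(BJ)/def2-SVP. What does it cost to bend the two partners into shape, and what comes back from their contact? The 18.9 kcal/mol of electronic energy to distort partner A, the 9.3 kcal/mol of electronic energy to distort partner B and the electronic interaction energy of -15.7 kcal/mol between them add up to the barrier of 12.5 kcal/mol in electronic energy above the separated molecules at B3LYP-D3(BJ)/def2-SVP in the gas phase. How high is the climb in the quantity that was forecast? In the calculation the step has a barrier of 26.8 kcal/mol above the separated molecules, in free energy (harmonic, 1 M) at ωB97M-V/def2-TZVP//B3LYP-D3(BJ)/def2-SVP in the gas phase. The blind forecast of 29.0 kcal/mol for the barrier in free energy (harmonic, 1 M) above the separated molecules at ωB97M-V/def2-TZVP//B3LYP-D3(BJ)/def2-SVP in the gas phase came out 2.2 kcal/mol too high. For the whole step, from start to finish, the calculation has a reaction energy of -34.3 kcal/mol between the separate, relaxed molecules of the two sides, in free energy (harmonic, 1 M) at ωB97M-V/def2-TZVP//B3LYP-D3(BJ)/def2-SVP in the gas phase.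

Which way do the frontier orbitals point? Partner A has the HOMO of partner A at -6.4 eV at B3LYP-D3(BJ)/def2-SVP and the LUMO of partner A at -1.8 eV at B3LYP-D3(BJ)/def2-SVP. Partner B has the HOMO of partner B at -7.2 eV at B3LYP-D3(BJ)/def2-SVP and the LUMO of partner B at -1.7 eV at B3LYP-D3(BJ)/def2-SVP. Setting these against each other, the gap from the HOMO of partner A to the LUMO of partner B at B3LYP-D3(BJ)/def2-SVP, 4.7 eV, is smaller than the gap from the HOMO of partner B to the LUMO of partner A at B3LYP-D3(BJ)/def2-SVP, 5.4 eV.

Before any talk of charge and bond progress, a note on terms: by bond order is meant the Wiberg bond order in the IAO basis, by charge the IAO charge, at B3LYP-D3(BJ)/def2-SVP. Where has the charge gone at the top of the path? Partner A has given up 0.13 e of charge at the transition state, and partner B has taken up 0.13 e of charge at the transition state.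

Last question: how far along are the bonds? The calculation has a C6-C7 bond order of 0.35 at the transition state and an N9-C5 bond order of 0.22. The other ring bonds show a C6-N8 bond order of 1.21, a C7-C5 bond order of 2.47 and an N8-N9 bond order of 2.33. As for progress, C6-C7 has made 35% of its change in bond order, and N9-C5 has made 21% of its change in bond order. On average the two forming bonds stand at 28% of their change in bond order. The blind forecast that the transition state would be central does not hold: this is an early transition state.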